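A: Begin with what the forecaster could see. It had the drawn structures, the bonds that change, the method and the medium. It had no energy, no distance and no bond order from the calculation.

B: What do the structures show?

A: The reactant is `C[n:8]1[o:4][c:6](=O)[o:9]1`, a ring of four atoms: N8, O4, C6 and O9. N8 carries a methyl group, and C6 carries a carbonyl oxygen outside the ring. The products are `C[N:8]=[O:4]` and `O=[C:6]=[O:9]`.

B: Which bonds have to go?

A: N8-O9 breaks and C6-O4 breaks. N8-O4 rises to a double bond, and C6-O9 rises to a double bond. At the saddle point the reacting atoms form a ring of four atoms.

B: How did the forecaster get from there to its guesses?

A: The forecaster reasoned that opening the small ring and releasing a very stable fragment should give a large driving force. From that it expected a transition state resembling the reactant, an early one.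

B: And the two breaking bonds?

A: The forecaster judged N8-O9 to be the weakest bond of the ring, since a single bond between two electronegative atoms should be feeble. It expected N8-O9 to be stretched considerably. The forecaster thought that C6-O4 would be stretched to a smaller extent, on the mistaken premise that the developing carbonyl conjugation should resist its cleavage, which the forming C6-O9 double bond in fact assists.

B: What about the barrier?

A: The forecaster argued that a weak bond in a small ring should keep the barrier down. It also reasoned that breaking two sigma bonds in a single step should cost something, so the barrier would not vanish.

B: Then the geometry. Where does N8-O9 start?

A: The optimised reactant has N8-O9 measuring 1.46 Å at the reactant end of the path, and the saddle point has N8-O9 measuring 1.94 Å at the transition state. For this distance, the forecast of 1.95 Å for N8-O9 came out 0.01 Å too long, which counts as a hit.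

B: And the other breaking bond?

A: The same two structures show C6-O4 measuring 1.37 Å at the reactant end of the path and then C6-O4 measuring 1.63 Å at the transition state. The forecast of 1.75 Å for C6-O4 came out 0.12 Å too long, which counts as a hit.

B: Distances alone say nothing of how much bonding remains. What are the bond orders?

A: A convention comes with them: charges are IAO charges and bond orders are Wiberg bond orders in the IAO basis. The breaking pair appears as N8-O9 with a bond order of 0.41 at the transition state and C6-O4 with a bond order of 0.56. The two bonds that stay appear as N8-O4 with a bond order of 1.28 and C6-O9 with a bond order of 1.41.

B: How far along is each breaking bond?

A: In the calculation, N8-O9 stands at 56% of its change in bond order, and C6-O4 stands at 45% of its change in bond order. As a mean, on average the two breaking bonds stand at 50% of their change in bond order. About the course of the path, along the path the bonds change in one stage.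

B: Where does that put the saddle point?

A: On its position, the blind forecast that the transition state would be early does not hold: the saddle point is central.

B: Do the ring oxygens change in charge?

A: O9 goes from a charge of -0.28 e on O9 at the reactant end of the path to a charge of -0.40 e on O9 at the transition state. O4 goes from a charge of -0.28 e on O4 at the reactant end of the path to a charge of -0.31 e on O4 at the transition state.

B: Now the energies. What is the convention?

A: It applies to all of them: unless something else is named, an energy here is an electronic energy at B3LYP-D3(BJ)/def2-SVP in the gas phase, and a barrier is counted from the minimum at the reactant end of the path. Across the whole step the calculation finds a reaction energy in electronic energy between the minima at the two ends of the path at B3LYP-D3(BJ)/def2-SVP in the gas phase that comes to -32.3 kcal/mol.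

B: How high is the barrier with other functionals?

A: One single-point evaluation yields a barrier in electronic energy above the minimum at the reactant end of the path at M06-2X/def2-TZVP//B3LYP-D3(BJ)/def2-SVP in the gas phase that comes to 35.1 kcal/mol. The other yields a barrier in electronic energy above the minimum at the reactant end of the path at ωB97M-V/def2-TZVP//B3LYP-D3(BJ)/def2-SVP in the gas phase that comes to 32.3 kcal/mol.

B: And at the method of the geometry?

A: There the climb is a barrier in electronic energy above the minimum at the reactant end of the path at B3LYP-D3(BJ)/def2-SVP in the gas phase that comes to 26.3 kcal/mol. With respect to that height, the blind forecast of 22.0 kcal/mol for the barrier in electronic energy above the minimum at the reactant end of the path at B3LYP-D3(BJ)/def2-SVP in the gas phase came out 4.3 kcal/mol too low.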